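What does the reaction `FC=[C:9]=[O:4].O=[C:8]=[CH:3]C(F)(F)F>>O=[C:8]1[O:4]/[C:9](=C\F)[C@H:3]1C(F)(F)F` actually do, and how high is its barrier?

Start with the groups, which you can read straight off the structures. One partner is `FC=[C:9]=[O:4]`: C9 stands in the middle, with a double bond to O4 on one side and a double bond on the other side to a carbon that carries one fluorine and one hydrogen. So the fluorine stands next to C9, on the neighbouring carbon. The other partner is `O=[C:8]=[CH:3]C(F)(F)F`: here C8 stands in the middle, with a double bond to an unlabelled oxygen and a double bond to C3. C3 carries one hydrogen and the trifluoromethyl group, so that group sits directly on a reacting atom.

Now look at the product, `O=[C:8]1[O:4]/[C:9](=C\F)[C@H:3]1C(F)(F)F`. Count around the ring: C8, O4, C9, C3 and back to C8, which makes a four-membered ring. To get there, C3-C9 forms and C8-O4 forms. Two bonds form and none breaks: C3-C8 drops to a single bond, and C9-O4 drops to a single bond. C8 keeps its double bond to the unlabelled oxygen, which now stands outside the ring. C9 keeps its double bond to the fluorinated carbon, also outside the ring. O4 is now the ring oxygen, between C8 and C9. C3 carries four different groups in the product: the hydrogen, the trifluoromethyl group, C8 and C9.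

Energies are electronic, at B3LYP-D3(BJ)/def2-SVP; the barrier is counted from the complex of the two partners; each number in a solvent rests on single points at the gas-phase geometries and is set against the gas phase; 0.5 kcal/mol or less counts as about the same.

The calculation gives this step a barrier of 20.6 kcal/mol in the gas phase.

In the conductor-like model acetonitrile lowers the barrier by 6.0 kcal/mol and toluene lowers it by 3.1 kcal/mol.

In SMD acetonitrile lowers the barrier by 5.5 kcal/mol and toluene lowers it by 2.1 kcal/mol.

The two continuum models part most for toluene: SMD gives a barrier 1.0 kcal/mol higher than the conductor-like model.

By charge is meant the IAO charge.

As drawn, the labelled atoms are C9, the central carbon next to the fluorinated carbon; O4, the oxygen on C9 in the reactant; C8, the central carbon of the other partner; and C3, the carbon bearing the trifluoromethyl group; at them C3-C9 and C8-O4 form, while C3-C8 and C9-O4 each drop to a single bond.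

Signs aside, the labelled atoms bear about as much charge at the transition state as at the reactant end of the path.

In every 100 steps computed alike whose labelled atoms bear about as much charge, signs aside, at the transition state, acetonitrile in the conductor-like model lowers the barrier in 51, raises it in 16 and leaves it about the same in 33: this step belongs to the 51 with the lower barrier; in SMD acetonitrile lowers this step's barrier.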